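Student: How high is the barrier of this step, and how far does the number differ from level to level?

Tutor: Start with the drawing, `CC(C)C/[C:9](=[CH:3]/[CH:2]=[N:5]/C)[CH3:4]>>CC(C)C[C:9](/[CH:3]=[CH:2]\[NH:5]C)=[CH2:4]`. On the left, C9 carries three things: a methyl carbon, C4, which holds H4; an isobutyl group; and a double bond to C3. C3 is joined to C2, and C2 has a double bond to N5, which bears a methyl group. So the chain C4, C9, C3, C2, N5 links the carbon that gives up the hydrogen to the nitrogen that takes it. On the right, the former H4 stands on N5 and C4 has become a methylene end. H4-N5 forms and H4-C4 breaks. C4-C9 rises to a double bond, C3-C2 rises to a double bond, C9-C3 drops to a single bond and C2-N5 drops to a single bond.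

As drawn, from left to right, this step is a [1,5] sigmatropic shift of hydrogen from a methyl group, cis to the imine carbon and facing the lone pair of nitrogen, to the nitrogen of a 1-azadiene, giving a dienamine.

The calculation located the saddle point and the minima on both sides at B3LYP-D3(BJ)/def2-SVP, in the gas phase. Every other level here is a single point on those geometries. Two questions are open. What does each of the other levels do to the barrier? And how high is the barrier at each level, once those shifts are known?

Unless something else is named, barriers are counted from the reactant at its lowest located minimum and given in electronic energy, in the gas phase, at B3LYP-D3(BJ)/def2-SVP.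

Take the shifts in turn, and begin with M06-2X/6-31G(d). In electronic energy in the gas phase, the change from B3LYP-D3(BJ)/def2-SVP to M06-2X/6-31G(d)//B3LYP-D3(BJ)/def2-SVP raises the barrier, counted from the reactant at its lowest located minimum, by 5.6 kcal/mol. Now take the same geometries to ωB97M-V/def2-TZVP. In electronic energy in the gas phase, the change from B3LYP-D3(BJ)/def2-SVP to ωB97M-V/def2-TZVP//B3LYP-D3(BJ)/def2-SVP raises the barrier, counted from the reactant at its lowest located minimum, by 4.5 kcal/mol. The third single point is ωB97X-D/def2-SVP. In electronic energy in the gas phase, the change from B3LYP-D3(BJ)/def2-SVP to ωB97X-D/def2-SVP//B3LYP-D3(BJ)/def2-SVP raises the barrier, counted from the reactant at its lowest located minimum, by 1.3 kcal/mol.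

With the three shifts in hand, we can turn to the barriers themselves, in the same order of levels, with the level of the optimisation in front. On the geometries optimised at B3LYP-D3(BJ)/def2-SVP, the saddle point's and those of the minima on both sides, the barrier in electronic energy above the reactant at its lowest located minimum in the gas phase comes to 26.2 kcal/mol at B3LYP-D3(BJ)/def2-SVP, 31.8 kcal/mol at M06-2X/6-31G(d), 30.7 kcal/mol at ωB97M-V/def2-TZVP and 27.5 kcal/mol at ωB97X-D/def2-SVP.

Now the other end of the path. How do the reactant and the product stand to each other at these four levels? Starting from the level of the optimisation, the step has a reaction energy that comes to 4.6 kcal/mol in electronic energy between the reactant and the product, each at its lowest located minimum at B3LYP-D3(BJ)/def2-SVP in the gas phase. The first single point brings a reaction energy that comes to 9.0 kcal/mol in electronic energy between the reactant and the product, each at its lowest located minimum at M06-2X/6-31G(d)//B3LYP-D3(BJ)/def2-SVP in the gas phase. The second single point brings a reaction energy that comes to 6.8 kcal/mol in electronic energy between the reactant and the product, each at its lowest located minimum at ωB97M-V/def2-TZVP//B3LYP-D3(BJ)/def2-SVP in the gas phase. Closing the series, the third single point brings a reaction energy that comes to 4.7 kcal/mol in electronic energy between the reactant and the product, each at its lowest located minimum at ωB97X-D/def2-SVP//B3LYP-D3(BJ)/def2-SVP in the gas phase.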